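The bonds to settle in `CC(C)(C)O[C:6]1=[C:7](C#N)[C@H:2]2O[C@@H:5]1[CH:9]=[CH:4]2>>CC(C)(C)O[c:6]1[c:7](C#N)[cH:2]o[cH:5]1.[CH:4]#[CH:9]` are C2-C4 and C5-C9, and both of them break. The step drawn here, read from left to right, is a retro-Diels-Alder loss of an alkyne from a 7-oxanorbornadiene to a furan. The starting molecule is a bicycle: a six-membered carbon ring spanned by one bridging oxygen atom, and this bridge also closes a five-membered ring. The bridging oxygen is bonded to C2 and C5, each of which bears one hydrogen. The carbon ring holds two double bonds, C7-C6 and C9-C4. C6 carries a tert-butoxy group through its oxygen, C7 carries a cyano group, and C4 and C9 bear one hydrogen each. The product side has two molecules. One is the furan, whose ring is made of the former bridging oxygen with C2, C7, C6 and C5. The other is acetylene, made of C4 and C9 with their hydrogens. No two atoms that were apart in the starting molecule end up joined. The remaining changes lie between atoms that were already neighbours: C2-C7 rises to a double bond, C6-C5 rises to a double bond, C7-C6 drops to a single bond, and C9-C4 rises to a triple bond. Electronic energies in the gas phase are used throughout; a reaction energy is the difference between the separate, relaxed molecules of the two sides; the geometries come from B3LYP-D3(BJ)/def2-SVP and stay the same at both levels. The reaction energy of this step is 20.7 kcal/mol at M06-2X/def2-TZVP, 24.5 kcal/mol at ωB97M-V/def2-TZVP: the reaction energy shifts by +3.8 kcal/mol. Among the 242 steps counted for this class, the median shift is +4.5 kcal/mol, with eight of ten between +3.7 kcal/mol and +5.5 kcal/mol; among those counted, this step lies inside that span. As to a further step of the class, add 4.5 kcal/mol to its reaction energy at M06-2X/def2-TZVP to estimate the one at ωB97M-V/def2-TZVP, allowing 1.0 kcal/mol, as far as that span reaches from the median; such a margin covers the move from one level to the other and says nothing of the error left at the second. On this step: 20.7 kcal/mol plus 4.5 kcal/mol gives 25.2 kcal/mol; the calculation at ωB97M-V/def2-TZVP has 24.5 kcal/mol, 0.7 kcal/mol away, inside the margin.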